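`[N-:8]=[N+:7]=[O:1].CO[C:2]1=[CH:6]CCCC1>>CO[C@:2]12CCCC[C@H:6]1[N:8]=[N:7][O:1]2`

`[N-:8]=[N+:7]=[O:1].CC(=O)O[C:2]1=[CH:6]CCCC1>>CC(=O)O[C@:2]12CCCC[C@H:6]1[N:8]=[N:7][O:1]2`

Taken from left to right as drawn, each of the two reactions is a 1,3-dipolar cycloaddition of nitrous oxide to an alkene.

The one change: the group on C2 is methoxy in the methoxy member and acetoxy in the acetoxy member. On the left-hand side of each reaction stand two separate molecules: nitrous oxide, a chain of N8, N7 and O1 with a positive formal charge on N7 and a negative one on N8, and a six-membered carbon ring with a double bond between C2 and C6. On the right-hand side stands one molecule with no formal charges. It has two bonds that the left-hand side lacks: O1-C2 forms and N8-C6 forms. The O1-N7 bond drops to a single bond, and the C2-C6 bond drops to a single bond. O1, N7, N8, C6 and C2 now make a ring of five atoms, and that ring shares the C2-C6 bond with the six-membered carbon ring. The changed group is bonded through its oxygen to C2 on both sides. It stands on an atom whose bonds change, and next to C6, the other carbon that takes a new bond. On the right-hand side, C2 carries the group and O1.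

Two reaction energies within 1.0 kcal/mol of each other are too close to call; otherwise the more negative one is named as the lower; the structures of reactants and products were optimised once, at B3LYP-D3(BJ)/def2-SVP, and both levels use them; what is compared throughout is the electronic reaction energy in the gas phase; right-hand side less left-hand side, taken between the separate, relaxed molecules of the two sides: that is either member's reaction energy.

For the reaction energy at M06-2X/def2-TZVP the calculation returns -12.1 kcal/mol for the methoxy member and -14.5 kcal/mol for the acetoxy member; the difference comes to 2.4 kcal/mol, and the lower value belongs to the acetoxy member.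

At ωB97M-V/def2-TZVP the methoxy member shows a reaction energy of -15.2 kcal/mol, the acetoxy member one of -17.5 kcal/mol; the two differ by 2.3 kcal/mol, with the acetoxy member the lower.

Run the acetoxy member's reaction forwards and the methoxy member's backwards, on paper: the energy of that exchange is the acetoxy member's reaction energy less the methoxy member's.

From M06-2X/def2-TZVP to ωB97M-V/def2-TZVP, -3.1 kcal/mol is the shift of the methoxy member's reaction energy and -3.0 kcal/mol that of the acetoxy member's; the difference was -2.4 kcal/mol and becomes -2.3 kcal/mol: a change of 0.1 kcal/mol.

For this class the count runs over 245 pairs, which draw on 216 reactions: a pair's difference changes by a median of 0.2 kcal/mol, against 2.2 kcal/mol for a reaction energy alone, both as sizes; in eight pairs out of ten the change is 0.5 kcal/mol or less; a lower member can be named at M06-2X/def2-TZVP in 173 pairs: at ωB97M-V/def2-TZVP the same member is lower in 167, the other in none, and the call is too close in 6; this pair was itself counted for the class.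

For one more pair from the class, carry the difference at M06-2X/def2-TZVP over unchanged; eight times out of ten the difference at ωB97M-V/def2-TZVP lies within 0.5 kcal/mol of that; the ranking is kept in 167 of 173 ranked pairs; single reaction energies are shifted at least twice as much, 2.2 kcal/mol against 0.2 kcal/mol in the median; the counts compare one setting with the other and give no verdict on either level.

Carried over unchanged, this pair's difference would be off by 0.1 kcal/mol, within the 0.5 kcal/mol allowed; at M06-2X/def2-TZVP as at ωB97M-V/def2-TZVP, the lower reaction energy belongs to the acetoxy member.

How often such an estimate holds was counted on some computed cases of the class; for further cases it may hold less often.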